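Let us start with what sits on the reacting atoms, and write the first partner on the board: `O=[N+]([O-])c1ccc([C:9]#[N+:8][CH2-:4])cc1`. At one end stands C4, a methylene carbon with a formal negative charge. It is bonded to N8, which carries a formal positive charge, and N8 is triple-bonded to C9. C9 bears a benzene ring, and that ring has a nitro group opposite the point of attachment. This partner is the same in all four members. The second partner is an alkyne, and in the difluoromethyl member we write it as `FC(F)[C:2]#[CH:7]`. C7 is the carbon that bears a hydrogen, and C2 is the carbon that bears the group.

Now the whole change as drawn: `O=[N+]([O-])c1ccc([C:9]#[N+:8][CH2-:4])cc1.FC(F)[C:2]#[CH:7]>>O=[N+]([O-])c1ccc([C:9]2=[N:8][CH2:4][CH:7]=[C:2]2C(F)F)cc1`. Two bonds form, C9-C2 and C4-C7, and the product `O=[N+]([O-])c1ccc([C:9]2=[N:8][CH2:4][CH:7]=[C:2]2C(F)F)cc1` holds a ring of five atoms: C9, N8, C4, C7 and C2. In that ring we draw C9-N8 as a double bond and C2-C7 as a double bond, and C4 is a methylene between N8 and C7.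

What differs from member to member is the group on C2. In the difluoromethyl member, the atom on C2 is a saturated carbon with two fluorines and one hydrogen. In the cyanomethyl member, `[CH:7]#[C:2]CC#N`, C2 also bears a saturated carbon, here a methylene, and the cyano group stands one carbon away from C2. The other two members put a furan ring straight on C2. In the 2-furyl member, `[CH:7]#[C:2]c1ccco1`, the ring carbon on C2 is bonded to the ring oxygen. In the 3-furyl member, `[CH:7]#[C:2]c1ccoc1`, the ring carbon on C2 has two carbon neighbours in the ring, and the oxygen stands one atom beyond. As drawn, the four fall into two pairs: a saturated carbon on C2, or a ring carbon of furan on C2.

What might we say before any number? The forecaster reasoned that the partner with the methylene end would be the electron-rich one and the alkyne the electron-poor one. It reasoned that C4 would reach C7 first and that negative charge would then gather on C2. The forecaster argued that the barrier would depend on how well the group on C2 would lower the acceptor level of the alkyne and carry that charge. The forecaster thought that the difluoromethyl group would pull strongly through its carbon-fluorine bonds and would give the lowest barrier. The forecaster judged that the 2-furyl group would spread the charge across its ring and would come second. The forecaster argued that the 3-furyl group would conjugate from a less polarizable position and would come third. The forecaster reasoned that the cyanomethyl group would pass on a diluted pull through its saturated carbon and would give the highest barrier.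

Now we turn to the calculation. The setting, unless another is named: electronic energy, ωB97M-V/def2-TZVP//B3LYP-D3(BJ)/def2-SVP, the gas phase, with a barrier measured from the separated molecules. On the sequence of the four barriers, the blind forecast that the barriers would rise in the order the difluoromethyl member, the 2-furyl member, the 3-furyl member and the cyanomethyl member does not hold: in rising order of the barrier in electronic energy above the separated molecules at ωB97M-V/def2-TZVP//B3LYP-D3(BJ)/def2-SVP in the gas phase: the difluoromethyl member, 2.7 kcal/mol; the cyanomethyl member, 4.7 kcal/mol; the 2-furyl member, 6.2 kcal/mol; the 3-furyl member, 8.4 kcal/mol. Across the four there is a range of 5.7 kcal/mol between the lowest and the highest value of the barrier in electronic energy above the separated molecules at ωB97M-V/def2-TZVP//B3LYP-D3(BJ)/def2-SVP in the gas phase in the series.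

What changes from member to member along with these barriers? We take one quantity at a time, and a second column goes up on the board beside the first. In rising order of the reaction energy in electronic energy between the separate, relaxed molecules of the two sides at ωB97M-V/def2-TZVP//B3LYP-D3(BJ)/def2-SVP in the gas phase: the difluoromethyl member, -101.0 kcal/mol; the cyanomethyl member, -98.4 kcal/mol, and the 2-furyl member, -97.9 kcal/mol, about the same; the 3-furyl member, -96.7 kcal/mol. Does the reaction energy go along with the barrier here? Among the four members, in every pair that differs in both, the lower barrier in electronic energy above the separated molecules at ωB97M-V/def2-TZVP//B3LYP-D3(BJ)/def2-SVP in the gas phase goes with the lower reaction energy between the separate, relaxed molecules of the two sides; in one further pair the barrier differs though the reaction energy does not.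

Next we measure across C9 and C2 in each saddle point. The optimised structures have a C9-C2 distance of 2.48 Å at the transition state of the difluoromethyl member and a C9-C2 distance of 2.52 Å at the transition state of the 2-furyl member. The other two have a C9-C2 distance of 2.58 Å at the transition state of the 3-furyl member and a C9-C2 distance of 2.45 Å at the transition state of the cyanomethyl member. And the C9-C2 distance at the transition state, does it go along with the barrier? Among the four members, in every pair that differs in both, the lower barrier in electronic energy above the separated molecules at ωB97M-V/def2-TZVP//B3LYP-D3(BJ)/def2-SVP in the gas phase goes with the shorter C9-C2 distance at the transition state; in one further pair the barrier differs though that distance does not.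

Bond orders come next on the board. The bond orders are of Wiberg's kind, in the IAO basis, at B3LYP-D3(BJ)/def2-SVP. The transition state is early in all four members. Let us take the two saturated groups as a pair. In the difluoromethyl member, C9-C2 has covered 17% of the way to its product bond order at the transition state of the difluoromethyl member, and C4-C7 has covered 20% of the way to its product bond order. C4-C7 and C9-C2 are about equally far along at the transition state of the difluoromethyl member. In the cyanomethyl member, C9-C2 has covered 18% of the way to its product bond order at the transition state of the cyanomethyl member, and C4-C7 has covered 21% of the way to its product bond order. C4-C7 and C9-C2 are about equally far along at the transition state of the cyanomethyl member.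

Then the two furan members. In the 2-furyl member, C9-C2 has covered 13% of the way to its product bond order at the transition state of the 2-furyl member, and C4-C7 has covered 24% of the way to its product bond order. In the 3-furyl member, C9-C2 has covered 12% of the way to its product bond order at the transition state of the 3-furyl member, and C4-C7 has covered 25% of the way to its product bond order. How evenly do the two new bonds form across all four members? In rising order of the synchronicity at the transition state: the 3-furyl member, 0.66; the 2-furyl member, 0.73; the cyanomethyl member, 0.92, and the difluoromethyl member, 0.92, about the same.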